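Let us begin with what the forecaster could see: the structures, the bonds that change, the level and the medium by name. It could see no number from the calculation, neither an energy nor a length. So we put on the board what it had in front of it: `C[Si](C)(C)[C:10]1=[CH:6][C@@H:5]2[O:1][C:3](=O)[C@H:4]1[CH:8]=[CH:9]2>>C[Si](C)(C)[c:10]1[cH:6][cH:5][cH:9][cH:8][cH:4]1.O=[C:3]=[O:1]`.

As drawn, from left to right, this step is a retro-Diels-Alder loss of carbon dioxide from the bicyclic adduct of a 2-pyrone and an alkyne.

Let us read the drawing slowly. The reactant holds a six-membered carbon ring. A bridge of two atoms spans that ring, and C3 of the bridge carries a carbonyl oxygen. C3 is bonded to C4, O1 is bonded to C3, and C5 is bonded to O1. The double bonds of the ring are drawn at C10-C6 and at C8-C9, and the trimethylsilyl group stands on C10, the neighbour of C4. Two bonds break, C4-C3 and C5-O1. C3 and O1 leave in carbon dioxide, and C3 keeps its carbonyl oxygen. The ring left behind is aromatic as drawn and still has six carbons. The trimethylsilyl group stays on C10.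

Now we follow the forecaster's reasoning, with no number on the board yet. The forecaster reasoned that the gain of an aromatic ring and the release of carbon dioxide would make the fragmentation strongly exothermic, and it expected that to pull the transition state toward the reactant side. The forecaster argued that the rigid bicycle would have to stretch its bridge bonds before the ring could flatten, and it concluded that the transition state would be central. The forecaster judged the carbon-oxygen bond to be the weaker and the more polarizable of the two, and it expected that bond to be stretched further than C4-C3 at the transition state. The forecaster reasoned that the aromatic products would ease the climb, while two bonds breaking in one cyclic array would cost energy, and it settled on a figure for the barrier from those two considerations.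

Now we turn to the calculation, and lengths come first. How long are the two bonds before anything happens? The optimised reactant has a C4-C3 distance of 1.54 Å at the reactant end of the path and a C5-O1 distance of 1.47 Å.

How long are they at the saddle point? We take the carbon-carbon bond and write down a C4-C3 distance of 1.73 Å at the transition state. The forecast of 2.05 Å for C4-C3 is 0.32 Å longer than the calculated value. For the carbon-oxygen bond the optimised structure shows a C5-O1 distance of 1.94 Å. The forecast of 2.25 Å for C5-O1 is 0.31 Å longer than the calculated value.

The saddle point carries a single imaginary frequency of 549i cm-1. What moves in that mode? Of the stretching of the two breaking bonds in the imaginary mode, C4-C3 makes up 43%, and of the stretching of the two breaking bonds in the imaginary mode, C5-O1 makes up 57%.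

A second measure now comes in: bond orders are Wiberg bond orders in the IAO basis and charges are IAO charges, at B3LYP-D3(BJ)/def2-SVP. We begin with the two bonds that break. The bond order of C4-C3 at the transition state, 0.67, is larger than that of C5-O1, 0.44. Around C4 the computed structure has a bond order of 1.07 for C4-C10 at the transition state and a bond order of 1.10 for C4-C8. Around C5 we read a bond order of 1.17 for C6-C5 and a bond order of 1.17 for C5-C9. The two bonds drawn double in the reactant show a bond order of 1.69 for C10-C6 and a bond order of 1.71 for C8-C9. Inside the departing bridge we find a bond order of 1.41 for O1-C3.

Next we look at the charges on the two bridge atoms, each beside its own starting value. On the oxygen we write a charge of -0.34 e on O1 at the reactant end of the path and a charge of -0.40 e on O1 at the transition state. On the carbon we write a charge of 0.52 e on C3 at the reactant end of the path and a charge of 0.53 e on C3 at the transition state.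

What does the whole path look like? Along the path the bonds change in one stage. Along the path C4-C3 lags behind C5-O1. C4-C3 has covered 27% of the way to its product bond order at the transition state, and C5-O1 has covered 50% of the way to its product bond order. The two breaking bonds have made 38% of their change in bond order on average. Beside these we note a synchronicity of 0.69 at the transition state. The blind forecast that the transition state would be central does not hold: this is an early transition state.

That leaves the energy, which we have kept for the end of the board. What follows is electronic energy at ωB97M-V/def2-TZVP on geometries from B3LYP-D3(BJ)/def2-SVP in the gas phase wherever nothing else is named, with each barrier counted from the reactant at its lowest located minimum. Over the whole step we have a reaction energy of -41.0 kcal/mol in electronic energy between the separate, relaxed molecules of the two sides at ωB97M-V/def2-TZVP//B3LYP-D3(BJ)/def2-SVP in the gas phase. For the climb to the saddle point the calculation gives a barrier in electronic energy above the reactant at its lowest located minimum at ωB97M-V/def2-TZVP//B3LYP-D3(BJ)/def2-SVP in the gas phase that comes to 19.2 kcal/mol. The blind forecast of 27.0 kcal/mol for the barrier in electronic energy above the reactant at its lowest located minimum at ωB97M-V/def2-TZVP//B3LYP-D3(BJ)/def2-SVP in the gas phase lies 7.8 kcal/mol over the calculated value.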